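Here is the step you are looking at today: `COC(=O)c1ccc([C@H:1]2[CH:9]=[CH:3][CH2:7][S@@:4](=O)[O:5]2)cc1>>COC(=O)c1ccc(/[CH:1]=[CH:9]/[CH:3]=[CH2:7])cc1.O=[S:4]=[O:5]`. Read the left side atom by atom. C1 carries a benzene ring with a methyl ester group at the opposite ring position, and C1 is also bonded to O5 and C9. C9 and C3 share the double bond. C7 is a methylene group between C3 and S4. S4 carries a second oxygen besides O5. What ring do you see? C1, C9, C3, C7, S4 and O5 close a six-membered ring.

What has to happen to reach the right side? Two bonds break: C7-S4 and C1-O5. C3-C9 drops to a single bond, C7-C3 and C9-C1 each rise to a double bond, and O5-S4 gains double-bond character. The sulfur departs with both of its oxygens, and the carbon chain remains as the diene, still carrying the benzene ring and its ester group. The step drawn here, read from left to right, is a retro-hetero-Diels-Alder loss of sulfur dioxide from a sultine to a diene.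

Where do the structures of the calculation come from? The saddle point and the minima on both sides were optimised at B3LYP-D3(BJ)/def2-SVP, and every other level you meet here is a single point on those geometries. At the saddle point the reacting atoms form a ring of six atoms, and the shape is endo. Two questions are open. How high is the barrier at each level? And how far does the number differ from one level to another? One convention before any energy: what follows is electronic energy at B3LYP-D3(BJ)/def2-SVP in the gas phase wherever nothing else is named, with each barrier counted from the reactant at its lowest located minimum.

Begin with the shifts. Take the level that differs in the basis set alone: going from B3LYP-D3(BJ)/def2-SVP to B3LYP-D3(BJ)/6-31G(d)//B3LYP-D3(BJ)/def2-SVP, in electronic energy in the gas phase, lowers the barrier, counted from the reactant at its lowest located minimum, by 1.9 kcal/mol. Now change the functional and keep the basis set: going from B3LYP-D3(BJ)/def2-SVP to PBE0-D3(BJ)/def2-SVP//B3LYP-D3(BJ)/def2-SVP, in electronic energy in the gas phase, raises the barrier, counted from the reactant at its lowest located minimum, by 4.7 kcal/mol. Last, take the level that differs in both functional and basis set: going from B3LYP-D3(BJ)/def2-SVP to ωB97X-D/def2-TZVP//B3LYP-D3(BJ)/def2-SVP, in electronic energy in the gas phase, raises the barrier, counted from the reactant at its lowest located minimum, by 2.0 kcal/mol.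

What are the barriers themselves, in that same order, with the geometry's own level at the head? On the geometries optimised at B3LYP-D3(BJ)/def2-SVP, the saddle point's and those of the minima on both sides, the barrier in electronic energy above the reactant at its lowest located minimum in the gas phase comes to 16.5 kcal/mol at B3LYP-D3(BJ)/def2-SVP, 14.6 kcal/mol at B3LYP-D3(BJ)/6-31G(d), 21.2 kcal/mol at PBE0-D3(BJ)/def2-SVP and 18.4 kcal/mol at ωB97X-D/def2-TZVP.

Now look at the step as a whole, from the sultine to the diene and sulfur dioxide. The calculation gives a 9.7 kcal/mol reaction energy in electronic energy between the separate, relaxed molecules of the two sides at B3LYP-D3(BJ)/def2-SVP in the gas phase, and beside it stands an 8.1 kcal/mol reaction energy in electronic energy between the separate, relaxed molecules of the two sides at B3LYP-D3(BJ)/6-31G(d)//B3LYP-D3(BJ)/def2-SVP in the gas phase. The remaining two are a 16.9 kcal/mol reaction energy in electronic energy between the separate, relaxed molecules of the two sides at PBE0-D3(BJ)/def2-SVP//B3LYP-D3(BJ)/def2-SVP in the gas phase and a 1.7 kcal/mol reaction energy in electronic energy between the separate, relaxed molecules of the two sides at ωB97X-D/def2-TZVP//B3LYP-D3(BJ)/def2-SVP in the gas phase.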